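`C[N+:6](=[CH2:5])[CH2-:2].C[CH:7]=[CH2:8]>>C[N:6]1[CH2:5][CH2:8][C@@H:7](C)[CH2:2]1`

`C/[N+:6]([CH2-:2])=[CH:5]/[C:1](C)=O.C[CH:7]=[CH2:8]>>C[N:6]1[CH2:2][C@@H:7](C)[CH2:8][C@H:5]1[C:1](C)=O`

The two reactions shown share their class: either one, taken from left to right as drawn, is a 1,3-dipolar cycloaddition of an azomethine ylide to an alkene.

Common to the hydrogen member and the acetyl member is the alkene on the left-hand side, propene, with its double bond between C7, which carries the methyl group, and C8. Its partner in each member is the azomethine ylide, in which N6 bears a methyl group and a positive formal charge and has a double bond to C5 and a single bond to C2, and C2 is a methylene end with a negative formal charge. The right-hand side of each member is one molecule, a saturated five-membered ring of N6, C5, C8, C7 and C2 with no formal charges. Two bonds stand there that the left-hand side lacks, C5-C8 and C2-C7. The double bonds C8-C7 and C5-N6 each drop to a single bond. The one group that is changed stands on C5: the hydrogen member has a hydrogen atom there, and the acetyl member has an acetyl group, attached through its carbonyl carbon C1. C5 is an atom whose bonds change, and the group sits directly on it on both sides. On the right-hand side, C5 is the ring carbon between N6 and C8.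

Lower means further towards the negative; at 1.0 kcal/mol or less apart, two reaction energies are too close to call; gas phase and electronic energy are common to the four reaction energies; the same structures, those optimised at B3LYP-D3(BJ)/def2-SVP, are used at both levels; for both members the reaction energy is taken between the separate, relaxed molecules of the two sides, right-hand side less left-hand side.

Taken at M06-2X/def2-TZVP, the reaction energy is -70.1 kcal/mol in the hydrogen member's case and -53.1 kcal/mol in the acetyl member's: the hydrogen member is lower in reaction energy by 17.0 kcal/mol.

At ωB97M-V/def2-TZVP the reaction energy of the hydrogen member is -73.4 kcal/mol and that of the acetyl member -56.9 kcal/mol: a difference of 16.5 kcal/mol, and the hydrogen member lies lower.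

The difference, the acetyl member's reaction energy less the hydrogen member's, is what a formal exchange would cost or give: the acetyl member's reaction forwards together with the hydrogen member's backwards.

Between M06-2X/def2-TZVP and ωB97M-V/def2-TZVP the shifts in reaction energy are -3.3 kcal/mol for the hydrogen member, -3.8 kcal/mol for the acetyl member: the difference goes from +17.0 kcal/mol to +16.5 kcal/mol, a change of 0.5 kcal/mol.

Within the class (603 counted pairs from 487 reactions), signs aside, the median is 4.4 kcal/mol for a reaction energy's shift and 0.3 kcal/mol for a difference's change, and 0.7 kcal/mol bounds the change in eight pairs out of ten; ranking is possible at M06-2X/def2-TZVP for 473 pairs: at ωB97M-V/def2-TZVP the ranking comes out the same in 445, opposite in none, too close to call in 28; the pairs counted for the class include this pair.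

In the case of one more pair from this class, take the difference at ωB97M-V/def2-TZVP to be its value at M06-2X/def2-TZVP: within 0.7 kcal/mol of that value eight times out of ten; the ranking is kept in 445 of 473 ranked pairs; a difference changes by 0.3 kcal/mol in the median, a reaction energy on its own shifts by 4.4 kcal/mol: at least twice as much; whether either level is right in itself, these counts do not say.

In this pair the difference changes by 0.5 kcal/mol, within the rule's 0.7 kcal/mol; the hydrogen member stays the lower member, at M06-2X/def2-TZVP and at ωB97M-V/def2-TZVP.

How often such an estimate holds was counted on some computed cases of the class; for further cases it may hold less often.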